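The exam question asks for the path of the reaction `CC(=O)/[CH:2]=[N+:8](/C)[O-:9].c1cc([C:5]#[CH:1])ccn1>>CC(=O)[C@H:2]1[N:8](C)[O:9][C:5](c2ccncc2)=[CH:1]1`: which bonds change, where the transition state lies and how high the barrier stands.

At the reactant end there are two separate molecules. The first is `CC(=O)/[CH:2]=[N+:8](/C)[O-:9]`. In it C2 carries one hydrogen and an acetyl group and is double-bonded to N8; N8 carries a methyl group and O9, with the formal positive charge on N8 and the formal negative charge on O9. The second is `c1cc([C:5]#[CH:1])ccn1`. Its triple bond joins C5 and C1: C5 carries a pyridine ring, and C1 is the terminal carbon with one hydrogen. As drawn, no bond links the two molecules.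

The step drawn here, read from left to right, is a 1,3-dipolar cycloaddition of a nitrone to an alkyne.

The drawn product is `CC(=O)[C@H:2]1[N:8](C)[O:9][C:5](c2ccncc2)=[CH:1]1`. Its ring has five atoms, in the sequence C2, N8, O9, C5, C1, and C1 is bonded back to C2. Two bonds form to make it: C2-C1 and O9-C5. C2-N8 drops to a single bond, and C1-C5 is drawn as a double bond in place of the triple bond. N8 and O9 stay bonded to each other, and both are drawn without a formal charge. The acetyl group stays on C2, the methyl group on N8 and the pyridine ring on C5.

For the energies that come next, the level is B3LYP-D3(BJ)/def2-SVP in the gas phase, the energies are given in electronic energy and a barrier is counted from the complex of the two partners, unless something else is named. The bond orders are of Wiberg's kind, in the IAO basis. Along the path the bonds change in one stage.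

The atoms to look at on the path are C2 with C1 and O9 with C5, the two pairs that are unbonded at the reactant end. Once 24% of the stretch of the path in which the bonds change lies behind, the electronic energy at B3LYP-D3(BJ)/def2-SVP in the gas phase has come to 13.5 kcal/mol above the complex of the two partners; C2-C1 measures 2.35 Å (bond order 0.17), O9-C5 measures 2.32 Å (0.14).

Where does the transition state lie on this stretch? The transition state comes at 40% of the stretch of the path in which the bonds change.

How high does it stand? The step faces a barrier of 16.2 kcal/mol in electronic energy above the complex of the two partners at B3LYP-D3(BJ)/def2-SVP in the gas phase. Beside it stands a barrier of 17.5 kcal/mol in electronic energy above the complex of the two partners at ωB97M-V/def2-TZVP//B3LYP-D3(BJ)/def2-SVP in the gas phase.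

How far have the bond changes come at that saddle point? Judged by how far the bond changes have come at the transition state, 32% on average (under 40% early, over 60% late), the transition state is early; the per cent of the stretch says where it lies on the way, which is another measure.

On the other side of the saddle point, C2 with C1 and O9 with C5 are again the atoms to read. Once 99% of the stretch of the path in which the bonds change lies behind, the electronic energy at B3LYP-D3(BJ)/def2-SVP in the gas phase has come to 27.5 kcal/mol below the complex of the two partners; C2-C1 measures 1.54 Å (bond order 0.96), O9-C5 measures 1.45 Å (0.97).

From the point at 99% of that stretch the energy has 12.0 kcal/mol yet to fall to the minimum at the product end of the path. The step has a reaction energy of -39.5 kcal/mol in electronic energy between the minima at the two ends of the path at B3LYP-D3(BJ)/def2-SVP in the gas phase.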